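Start with what sits on the reacting atoms, read straight off the drawing: `FC(F)/[CH:4]=[CH:8]/[CH:5]=[CH:7]/CCCC[CH:2]=[CH2:3]>>FC(F)[C@H:4]1[CH2:3][C@H:2]2CCCC[C@H:7]2[CH:5]=[CH:8]1`. As drawn, from left to right, this step is an intramolecular Diels-Alder reaction.

Group check, atom by atom. C4 carries the difluoromethyl group and one hydrogen. The two fluorines sit on that unlabelled carbon, one atom out from C4, and they are the only heteroatoms in the molecule. C8 and C5, the inner diene carbons, carry one hydrogen each and nothing else. C7, the other diene end, carries one hydrogen and the tether. The tether is an unbranched chain of four methylene carbons running from C7 to C2. C2 carries one hydrogen beside the tether, and C3 is a bare methylene end with no substituent. There are no formal charges anywhere.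

So the reactant is one open chain with no ring in it. It has a conjugated diene running from C4 to C7, with its double bonds at C4-C8 and C5-C7, both drawn trans. At the other end of the tether sits a terminal alkene, C2-C3. The two diene ends differ: difluoromethyl on C4, tether on C7.

Now the bond bookkeeping. Two bonds form, C7-C2 and C4-C3, and no bond breaks outright. C8-C4 drops to a single bond, C7-C5 drops to a single bond, and C2-C3 drops to a single bond. C5-C8 rises to a double bond.

Ring count in the product: the new bond C7-C2 closes a six-membered ring made of C2, C7 and the four tether carbons. The new bond C4-C3 closes a second six-membered ring, made of C4, C3, C2, C7, C5 and C8. The two rings share C2 and C7, so the product is a fused bicycle.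

What the atoms look like at the product end: C4, C2 and C7 are now stereocentres, each with one hydrogen, drawn with defined configuration. The difluoromethyl group stays on C4, which is now bonded to C3 and C8. C3 is a methylene between C4 and C2. The one remaining double bond, C5-C8, has a hydrogen on each carbon and stands between C7 and C4. No atom is gained or lost, so the product is an isomer of the reactant.

Counted from the minimum at the reactant end of the path, the energies are electronic, at B3LYP-D3(BJ)/def2-SVP in the gas phase; how far a bond has come is measured by the share made of its change in Wiberg bond order from end to end of the path. The barrier comes to 13.4 kcal/mol, the reaction energy to -42.0 kcal/mol. The saddle point has C7-C2 at 2.30 Å (bond order 0.31) and C4-C3 at 2.27 Å (bond order 0.34). The 166 steps of its class, computed alike, have a median of 35% for how far the two forming bonds have come at the saddle point, and eight of ten lie between 33% and 38%; here it is 33% on the mean: this step lies at the lower edge of that span, within a point of its end. Cut in two at their median reaction energy, -36.3 kcal/mol, these steps part so: the more downhill half has its saddle points at a median of 34%, the other half at 37%: in this class the bonds have come less far at the saddle points of the more downhill steps; this step is of the more downhill half. Three classes computed alike, in the order of their median reaction energies, each with that median and with the median of how far the bonds have come at its saddle points: this step's class, 166 steps: -36.3 kcal/mol, 35%; a 1,3-dipolar cycloaddition of a sulfine (a thiocarbonyl oxide) to an alkene, 299 steps: -30.6 kcal/mol, 37%; a loss of carbon monoxide from a furan-2,3-dione to an alpha-oxoketene, 158 steps: +18.8 kcal/mol, 69%. A next step of this step's class has 3 points to allow for around the class's median: eight of ten or more of its steps keep within that; less far the more downhill that next step is. At the more reliable ωB97M-V/def2-TZVP the median reaction energy for the 1,3-dipolar cycloaddition of a sulfine to an alkene would be about -27 kcal/mol in place of -30.6 kcal/mol.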